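The molecule is the isobutyl half-ester of carbonic acid: a branched alkyl group joined through a methylene and an oxygen to a carbonyl carbon that also bears a hydroxyl group.

`C[CH:2](CO[C:6](O)=[O:8])[CH3:1]>>C[C:2](CO[CH:6](O)[OH:8])=[CH2:1]`

Two hydrogens cross from the alkyl end to the carbonyl group, and the reacting atoms form a ring of six atoms at the transition state. C6-H2 and O8-H1 form; C2-H2 and C1-H1 break. The product is drawn with an alkene and two hydroxyl groups on one carbon.

In e, and in the order reactant end of the path, transition state, product end, the named atoms bear these IAO charges, at B3LYP-D3(BJ)/def2-SVP: H2 0.12, 0.07, 0.12; C2 -0.09, 0.09, 0.02; C1 -0.38, -0.44, -0.32; H1 0.14, 0.25, 0.35; O8 -0.48, -0.51, -0.53; C6 0.66, 0.52, 0.46.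

C6 is the carbonyl carbon, bonded to three oxygens in the drawing, and it receives H2. In the calculation, among the named atoms C6 has become more negative by 0.14 e on the way to the transition state, more than any other.

C2 is the branching carbon of the alkyl group, with two methyl groups and the methylene next to it, and it gives up H2. Here among the named atoms C2 has become more positive by 0.18 e on the way to the transition state, more than any other.

Again reactant end, transition state, product end of the path: the Wiberg orders (IAO basis, at B3LYP-D3(BJ)/def2-SVP) of the bonds that change: C6-H2 0.00, 0.62, 0.90; O8-H1 0.00, 0.39, 0.84; C2-H2 0.93, 0.28, 0.00; C1-H1 0.96, 0.48, 0.00; C2-C1 1.01, 1.34, 1.92; C6-O8 1.74, 1.26, 0.99.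

C2-H2 is the bond from the branching carbon to its one hydrogen, and O8-H1 joins the carbonyl oxygen to a methyl hydrogen. Computed, among the bonds that form or break the one furthest along at the transition state is C2-H2, which breaks, at 70% of its change in bond order; the one least far along is O8-H1, which forms, at 46%.

Over the bonds that form or break (C6-H2, O8-H1, C2-H2 and C1-H1), and not over those that only change their order, the synchronicity at the transition state comes to 0.88; at 1 all of them would have gone through the same share of their change in bond order.

Reactant end of the path, transition state, product end: in that order, the sum of the Wiberg orders of the changing bonds that end at one atom: C6 (C6-H2 and C6-O8): 1.74, 1.88, 1.89, the transition state's neither the lowest nor the highest of the three by as much as 0.10; C2 (C2-H2 and C2-C1): 1.94, 1.62, 1.92, the transition state's the lowest of the three.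

For the transfer of H2 and H1 in the same step the calculation finds a barrier in electronic energy above the minimum at the reactant end of the path at ωB97M-V/def2-TZVP//B3LYP-D3(BJ)/def2-SVP in the gas phase that comes to 86.2 kcal/mol.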